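Start with the groups around the reacting atoms, which you can read straight off this drawing: `CC[C:5](C(=[OH+])/[CH:1]=[CH:6]/CC)=[CH2:4]>>CC[C+:5]1C(O)=[CH:1][C@H:6](CC)[CH2:4]1`. The step drawn here, read from left to right, is a Nazarov cyclisation. What is the reactant? It is a cation: a carbonyl carbon whose oxygen carries a proton and the positive charge, with a carbon-carbon double bond on each side of it. What sits on the left of that carbonyl carbon? You find C5, which bears an ethyl group and is doubly bonded to C4, a methylene end with two hydrogens. And on the right? There you find C1, which bears one hydrogen and is doubly bonded to C6. C6 bears one hydrogen and an ethyl group, and the C1-C6 double bond is drawn trans, with that ethyl group and the carbonyl carbon on opposite sides. Now count along the chain from C4 through C5, the carbonyl carbon and C1 to C6: you have five carbons in a row, with C4 and C6 at its two ends. What changes? C4-C6 forms, a new bond between those two ends. C4-C5 drops to a single bond, and C1-C6 drops to a single bond. The product, `CC[C+:5]1[CH2:4][C@@H:6](CC)[CH:1]=C1O`, holds a new five-membered carbon ring. Where has the charge gone? As drawn, C5 bears the positive charge beside its ethyl group, and the former carbonyl carbon bears a hydroxyl group and is doubly bonded to C1. C6 is now a stereocentre, with its hydrogen and ethyl group, and C4 is a ring methylene. Counted from the reactant at its lowest located minimum: electronic energies, gas phase, geometries from B3LYP-D3(BJ)/def2-SVP throughout. The barrier of this step: 18.1 kcal/mol at B3LYP-D3(BJ)/def2-SVP; 17.5 kcal/mol at B3LYP-D3(BJ)/def2-TZVP; the move, -0.6 kcal/mol. Eight of ten of the 130 steps of its class computed alike show a move between -1.5 kcal/mol and +0.2 kcal/mol, with a median of -0.4 kcal/mol: this step lies inside that span. A small median move, -0.4 kcal/mol: what counts on a next step of this class computed alike is the allowance, 1.1 kcal/mol around the barrier at B3LYP-D3(BJ)/def2-SVP with the median added: it held in eight of ten or more of these steps. For this step too the sum came within the allowance: 17.7 kcal/mol, 0.2 kcal/mol from its barrier at B3LYP-D3(BJ)/def2-TZVP; without the median added the miss is 0.6 kcal/mol; this step is itself among the 130 steps counted.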